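Start with what sits on the atoms that react. In the diazo compound `COc1ccc([CH:3]=[N+:9]=[N-:2])cc1`, C3 carries one hydrogen and a benzene ring with a methoxy group para to it. C3 is double-bonded to N9, and N9 is double-bonded to N2; N9 bears the formal plus charge and N2 the formal minus charge. In the alkyne `FC(F)(F)[C:6]#[CH:1]`, C6 carries a trifluoromethyl group, C1 carries one hydrogen, and C6-C1 is a triple bond. The product as drawn is `COc1ccc([C@H:3]2[N:9]=[N:2][CH:1]=[C:6]2C(F)(F)F)cc1`.

The step drawn here, read from left to right, is a 1,3-dipolar cycloaddition of a diazo compound to an alkyne.

On the product side, C3-C6 is a new bond and N2-C1 is a new bond, so C3, N9, N2, C1 and C6 make up a five-membered ring. No atom leaves either molecule, and no bond is gone outright. C3-N9 drops to a single bond. The triple bond C6-C1 of the alkyne appears as a double bond in the ring. The product carries no formal charges. C3 is the one ring atom with no double bond to it, and its four partners are hydrogen, the benzene ring, N9 and C6, all different, with one configuration drawn at that centre. The new bonds place the benzene ring and the trifluoromethyl group on neighbouring ring carbons, C3 and C6, while the hydrogen on C1 stands on the ring carbon bonded to N2.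

Only the level of the energy changes: the geometries are those of B3LYP-D3(BJ)/def2-SVP; a reaction energy is the difference between the separate, relaxed molecules of the two sides; electronic energies in the gas phase are used throughout. This step's reaction energy reads -55.6 kcal/mol at B3LYP-D3(BJ)/def2-SVP and -59.1 kcal/mol at ωB97M-V/def2-TZVP: the reaction energy shifts by -3.5 kcal/mol. Among the 479 steps counted for this class, the median shift is -2.4 kcal/mol, with eight of ten between -4.2 kcal/mol and -0.6 kcal/mol; among those counted, this step lies inside that span. On a further step of the class, the class's rule gives its reaction energy at ωB97M-V/def2-TZVP as the one at B3LYP-D3(BJ)/def2-SVP less 2.4 kcal/mol, give or take 1.8 kcal/mol, as far as that span reaches from the median; the margin tells how well the one level can stand in for the other in this class, not how accurate either is. Applied to this step, the rule turns -55.6 kcal/mol into -58.0 kcal/mol (less 2.4 kcal/mol); the value computed at ωB97M-V/def2-TZVP is -59.1 kcal/mol; the difference, 1.1 kcal/mol, is inside the margin.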